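`C[S@:4]([CH2:3][C:8](Cl)=[CH2:7])=[O:1]>>C[S:4][O:1][CH2:7][C:8](Cl)=[CH2:3]` `C[S@:4]([CH2:3][C:8](C=O)=[CH2:7])=[O:1]>>C[S:4][O:1][CH2:7][C:8](C=O)=[CH2:3]`

As drawn, from left to right, either reaction is a [2,3]-sigmatropic rearrangement of an allylic sulfoxide or selenoxide (the Mislow-Evans type).

One group separates the two structures: the chloro member carries a chlorine atom on C8, and the formyl member carries a formyl group there. Each reactant is an allylic sulfoxide. Its sulfur atom S4 bears a methyl group and the oxygen atom O1, and is joined through the methylene carbon C3 to C8, which is double-bonded to the terminal methylene carbon C7. In both reactions C7-O1 forms and C3-S4 breaks, and the reacting atoms O1, S4, C3, C8 and C7 form a ring of five atoms at the transition state. C7-C8 drops to a single bond, C8-C3 rises to a double bond, and S4-O1 drops to a single bond. The changed group stands on C8, an atom with no forming or breaking bond of its own, next to both C3 and C7. Each product is a sulfenate ester, in which the methyl-bearing S4 is bound to O1, O1 to C7, and C8 carries its group within a new terminal alkene.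

Which barrier is the lower is said only for gaps over 1.0 kcal/mol; the barriers are given in electronic energy, all of them at B3LYP-D3(BJ)/def2-SVP; for either member a barrier is the height above the reactant at its lowest located minimum; each structure is the one optimised in the gas phase, with the solvent model added by a single-point calculation.

For the chloro member the barrier in the gas phase is 13.7 kcal/mol, for the formyl member it is 13.2 kcal/mol: the two lie 0.5 kcal/mol apart, too close to call.

The barriers in a conductor-like polarizable continuum model of acetonitrile are 16.4 kcal/mol for the chloro member and 15.0 kcal/mol for the formyl member: the two lie 1.4 kcal/mol apart, and the formyl member has the lower barrier.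

With the change of medium the chloro member's barrier moves by +2.7 kcal/mol and the formyl member's by +1.8 kcal/mol: the gap (the formyl member's barrier less the chloro member's) goes from -0.5 kcal/mol to -1.4 kcal/mol and so moves by 0.9 kcal/mol.

With 131 pairs of 119 reactions of this class counted, barriers move by 2.6 kcal/mol in the median, gaps by 0.4 kcal/mol, each taken without its sign; in eight of ten pairs the gap moves by 1.3 kcal/mol at most; taken over the 76 pairs whose gap is called in the gas phase: the same order in the conductor-like model of acetonitrile in 64, the other order in none, too close to call in 12; this pair is one of those counted.

As for a further pair of this class, carry the gap over from the gas phase to the conductor-like model of acetonitrile unchanged and allow 1.3 kcal/mol, which covers eight cases of ten; the barriers themselves move at least twice as far: 2.6 kcal/mol in the median against 0.4 kcal/mol; what is counted is what the change of medium does to a pair's gap, not the error of the continuum model.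

Here the gap moves by 0.9 kcal/mol, which is within the allowance of 1.3 kcal/mol; the order of the two is too close to call in the gas phase and called in the conductor-like model of acetonitrile, with the formyl member the lower.

How often such an estimate holds was counted on some computed cases of the class; for further cases it may hold less often.

Oxidised sulfur needs a larger basis than def2-SVP. With the geometries unchanged, a better level, ωB97M-V/def2-TZVP, gives gas-phase barriers of 26.9 kcal/mol for the chloro member and 24.2 kcal/mol for the formyl member. By those values the formyl member has the lower barrier.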